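I start with what is drawn. The diene is `Cl[C:2]1=[CH:4][CH:1]=[CH:6]C1`, a five-membered ring. C2 carries a chlorine and is joined to the ring methylene. C6 carries a hydrogen and is joined to the same methylene. Between them lie C4 and C1. The partner is `N#C[C:5]#[C:8]C#N`. C5 and C8 share a triple bond, and each bears one cyano group.

I commit to the bond changes. C2-C5 forms. C6-C8 forms. C2-C4 drops to a single bond and C1-C6 drops to a single bond. C4-C1 rises to a double bond, and C5-C8 drops from a triple bond to a double bond. The reacting atoms make a ring of six atoms at the transition state. The product is `N#CC1=C(C#N)[C@]2(Cl)C=C[C@H]1C2`, with the chlorine on a bridgehead carbon.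

Now the height, before any number. The forecaster reasoned that the two cyano groups pull electron density out of the triple bond. It thought that this should make the alkyne an excellent partner for a cyclic diene. The forecaster argued that the chlorine on C2 would withdraw electrons and would slow the addition a little. For the reaction energy, the forecaster reasoned that two new sigma bonds should outweigh the cost of the bridged skeleton. It thought that moving chlorine from a vinylic carbon to a saturated one would trim the release slightly.

I need a convention: energies are given in electronic energy at ωB97M-V/def2-TZVP//B3LYP-D3(BJ)/def2-SVP in the gas phase, unless something else is named, and a barrier is counted from the separated molecules. For this saddle point I get an 11.7 kcal/mol barrier in electronic energy above the separated molecules at ωB97M-V/def2-TZVP//B3LYP-D3(BJ)/def2-SVP in the gas phase. On the height: the blind forecast of 14.0 kcal/mol for the barrier in electronic energy above the separated molecules at ωB97M-V/def2-TZVP//B3LYP-D3(BJ)/def2-SVP in the gas phase came out 2.3 kcal/mol too high. The energy of the whole step comes out as a -42.8 kcal/mol reaction energy in electronic energy between the separate, relaxed molecules of the two sides at ωB97M-V/def2-TZVP//B3LYP-D3(BJ)/def2-SVP in the gas phase. The blind forecast of -34.0 kcal/mol for the reaction energy in electronic energy between the separate, relaxed molecules of the two sides at ωB97M-V/def2-TZVP//B3LYP-D3(BJ)/def2-SVP in the gas phase came out 8.8 kcal/mol too high.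

Next question: from where do I count? With the other starting point I find a 16.2 kcal/mol barrier in electronic energy above the complex of the two partners at ωB97M-V/def2-TZVP//B3LYP-D3(BJ)/def2-SVP in the gas phase.

Then I change the level and keep the geometries. Side by side, the barrier in electronic energy above the separated molecules in the gas phase, always with the saddle point and the minima on both sides as optimised at B3LYP-D3(BJ)/def2-SVP, comes to 7.2 kcal/mol at B3LYP-D3(BJ)/def2-SVP, 16.1 kcal/mol at B3LYP/6-31G(d), 12.2 kcal/mol at M06-2X/def2-TZVP and 11.7 kcal/mol at ωB97M-V/def2-TZVP. One shift against the geometry's own level: set against B3LYP-D3(BJ)/def2-SVP, B3LYP/6-31G(d)//B3LYP-D3(BJ)/def2-SVP raises the barrier, counted from the separated molecules, by 8.9 kcal/mol, both in electronic energy in the gas phase. The other: set against B3LYP-D3(BJ)/def2-SVP, M06-2X/def2-TZVP//B3LYP-D3(BJ)/def2-SVP raises the barrier, counted from the separated molecules, by 4.9 kcal/mol, both in electronic energy in the gas phase.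

Solvent models come at the end. For acetonitrile, going from the gas phase to the SMD (solvation model based on density) continuum model of acetonitrile at B3LYP-D3(BJ)/def2-SVP, in electronic energy, lowers the barrier, counted from the separated molecules, by 2.4 kcal/mol. For toluene, going from the gas phase to the SMD (solvation model based on density) continuum model of toluene at B3LYP-D3(BJ)/def2-SVP, in electronic energy, moves the barrier, counted from the separated molecules, by 0.1 kcal/mol, which counts as about the same.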